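Two bonds to settle. In `CCO[C:4](=[CH2:8])[CH2:9][O:7][S@:6](=O)c1ccccc1>>CCO[C:4]([CH2:8][S:6](=O)(c1ccccc1)=[O:7])=[CH2:9]`, C8-S6 forms and C9-O7 breaks. The step drawn here, read from left to right, is a [2,3] rearrangement of an allyl sulfinate to an allyl sulfone.

I read the drawing once more, atom by atom. The ethoxy group stays on C4 throughout. On the left, C4 carries the double bond to C8, and C9 is a methylene joined to O7. On the right, C4 carries the double bond to C9, and C8 is the methylene, now joined to sulfur. So C8-C4 drops to a single bond and C4-C9 rises to a double bond. O7 starts as the link between C9 and S6. It ends as a second oxo oxygen on sulfur, so O7-S6 rises to a double bond. The phenyl ring and the ethyl group stay as they are. Both sides hold the same atoms, so one molecule becomes one isomer. At the transition state, C8, C4, C9, O7 and S6 form a ring of five atoms.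

One saddle point lies between these two structures. How high is it? Counted from where? What happens to the number when the method changes on the same geometries? And what happens in a continuum solvent? I take these in turn.

I fix my convention now: energies are given in electronic energy at ωB97M-V/def2-TZVP//B3LYP-D3(BJ)/def2-SVP in the gas phase and a barrier is counted from the reactant at its lowest located minimum, unless something else is named. The calculation gives a 43.5 kcal/mol barrier in electronic energy above the reactant at its lowest located minimum at ωB97M-V/def2-TZVP//B3LYP-D3(BJ)/def2-SVP in the gas phase.

Now the zero. The path has a minimum of its own at its reactant end, and I treat that as a second starting point. The same saddle point carries a 39.9 kcal/mol barrier in electronic energy above the minimum at the reactant end of the path at ωB97M-V/def2-TZVP//B3LYP-D3(BJ)/def2-SVP in the gas phase.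

Next, the method. I keep the geometries and change the energy evaluation. On the geometries optimised at B3LYP-D3(BJ)/def2-SVP, the saddle point's and those of the minima on both sides, the barrier in electronic energy above the reactant at its lowest located minimum in the gas phase comes to 41.3 kcal/mol at B3LYP-D3(BJ)/def2-SVP, 37.5 kcal/mol at B3LYP/6-31G(d), 43.3 kcal/mol at PBE0-D3(BJ)/def2-SVP, 46.6 kcal/mol at ωB97X-D/6-311+G(d,p) and 43.5 kcal/mol at ωB97M-V/def2-TZVP.

I take the shifts one at a time. With B3LYP-D3(BJ)/def2-SVP as the reference, B3LYP/6-31G(d)//B3LYP-D3(BJ)/def2-SVP gives a barrier, counted from the reactant at its lowest located minimum, that is 3.8 kcal/mol lower, in electronic energy in the gas phase. Second comparison: with B3LYP-D3(BJ)/def2-SVP as the reference, PBE0-D3(BJ)/def2-SVP//B3LYP-D3(BJ)/def2-SVP gives a barrier, counted from the reactant at its lowest located minimum, that is 2.0 kcal/mol higher, in electronic energy in the gas phase. Third comparison: with B3LYP-D3(BJ)/def2-SVP as the reference, ωB97X-D/6-311+G(d,p)//B3LYP-D3(BJ)/def2-SVP gives a barrier, counted from the reactant at its lowest located minimum, that is 5.3 kcal/mol higher, in electronic energy in the gas phase.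

Last for the barrier, the medium. I have four continuum treatments, two for each of two solvents. For the first solvent, going from the gas phase to a conductor-like polarizable continuum model of acetonitrile at B3LYP-D3(BJ)/def2-SVP, in electronic energy, lowers the barrier, counted from the reactant at its lowest located minimum, by 3.4 kcal/mol, and going from the gas phase to the SMD (solvation model based on density) continuum model of acetonitrile at B3LYP-D3(BJ)/def2-SVP, in electronic energy, lowers the barrier, counted from the reactant at its lowest located minimum, by 2.9 kcal/mol. For the second solvent, going from the gas phase to a conductor-like polarizable continuum model of toluene at B3LYP-D3(BJ)/def2-SVP, in electronic energy, lowers the barrier, counted from the reactant at its lowest located minimum, by 1.7 kcal/mol, and going from the gas phase to the SMD (solvation model based on density) continuum model of toluene at B3LYP-D3(BJ)/def2-SVP, in electronic energy, lowers the barrier, counted from the reactant at its lowest located minimum, by 1.4 kcal/mol.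

That leaves the end of the path. Where does the sulfone stand relative to the sulfinate?

The step comes out with a reaction energy of 5.9 kcal/mol in electronic energy between the minima at the two ends of the path at B3LYP-D3(BJ)/def2-SVP in the gas phase. The step also has a reaction energy of -7.4 kcal/mol in electronic energy between the minima at the two ends of the path at ωB97M-V/def2-TZVP//B3LYP-D3(BJ)/def2-SVP in the gas phase.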